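Look first at what sits on the reacting atoms, and start with the dienophile, `O=C1C=CC(=O)[CH:5]=[C:2]1F`. C2 carries the fluorine, C5 carries a hydrogen, and each of the two is bonded to a carbonyl carbon of the six-membered ring. This partner stays the same in all four members. Now take the diene of the bromo member, `Br/[CH:3]=[CH:4]/[CH:7]=[CH2:6]`. You see a chain of four carbons: C6 is the bare methylene end, C7 and C4 are the inner carbons, and C3 holds the bromine. Swap that bromine and you have the other three dienes: `[CH2:6]=[CH:7]/[CH:4]=[CH:3]/F` for the fluoro member, `[CH2:6]=[CH:7]/[CH:4]=[CH:3]/C` for the methyl member and `[CH2:6]=[CH:7]/[CH:4]=[CH:3]/C(F)(F)F` for the trifluoromethyl member. So the group that varies stands directly on a reacting atom. In the bromo and fluoro members a halogen atom is bonded to C3; in the methyl and trifluoromethyl members a carbon is.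

What happens to these atoms? Here is the bromo case as drawn: `Br/[CH:3]=[CH:4]/[CH:7]=[CH2:6].O=C1C=CC(=O)[CH:5]=[C:2]1F>>O=C1C=CC(=O)[C@@H:5]2[CH2:6][CH:7]=[CH:4][C@H:3](Br)[C@:2]12F`. Two bonds form, C6-C5 and C3-C2, and the reacting atoms make a ring of six atoms. C7-C4 rises to a double bond. C6-C7 drops to a single bond, as do C4-C3 and C5-C2. The new bond C3-C2 joins the carbon with the varied group to the carbon with the fluorine.

What should the barriers do? The forecaster reasoned that the dienophile was strongly electron-poor. It reasoned that the barrier would depend mainly on how well the diene could donate electron density. The forecaster expected that the methyl group would act as a net donor and give the lowest barrier. The forecaster judged that the polarizable lone pairs of bromine would leave that diene reasonably nucleophilic. The forecaster thought that fluorine would withdraw strongly and return little through its tightly held lone pair, but was probably mistaken on the second point, as fluorine on a double bond is usually a better π donor than bromine. It expected that the purely withdrawing trifluoromethyl group would deplete the diene's donating ability. The barriers should then rise from the methyl diene through the bromo diene and the fluoro diene to the trifluoromethyl diene.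

Now for the numbers. Unless something else is named, an energy here is an electronic energy at ωB97M-V/def2-TZVP on geometries from B3LYP-D3(BJ)/def2-SVP in the gas phase, and a barrier is counted from the separated molecules. How high are the four barriers? The blind forecast that the barriers would rise in the order the methyl member, the bromo member, the fluoro member and the trifluoromethyl member holds as far as the calculation tells them apart: in rising order of the barrier in electronic energy above the separated molecules at ωB97M-V/def2-TZVP//B3LYP-D3(BJ)/def2-SVP in the gas phase: the methyl member, 13.4 kcal/mol; the fluoro member, 16.0 kcal/mol, and the bromo member, 16.1 kcal/mol, about the same; the trifluoromethyl member, 18.2 kcal/mol. The series spans a range of 4.8 kcal/mol between the lowest and the highest value of the barrier in electronic energy above the separated molecules at ωB97M-V/def2-TZVP//B3LYP-D3(BJ)/def2-SVP in the gas phase in the series.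

What else changes from member to member? Take the distances at the transition state, beginning with the bond that reaches the carbon bearing the fluorine. In rising order of the length of C3-C2 at the transition state: the fluoro member, 2.39 Å, and the trifluoromethyl member, 2.39 Å, about the same; the bromo member, 2.52 Å; the methyl member, 2.60 Å. Does the C3-C2 distance go along with the barrier? Among the four members, in every pair that differs in both, the lower barrier in electronic energy above the separated molecules at ωB97M-V/def2-TZVP//B3LYP-D3(BJ)/def2-SVP in the gas phase goes with the longer C3-C2 distance at the transition state; in one further pair the barrier differs though that distance does not. Now C6-C5, the bond at the methylene end. In the optimised structures you find C6-C5 at 1.97 Å at the transition state of the methyl member and C6-C5 at 2.00 Å at the transition state of the bromo member. The other two have C6-C5 at 2.06 Å at the transition state of the fluoro member and C6-C5 at 2.09 Å at the transition state of the trifluoromethyl member. Does the C6-C5 distance go along with the barrier? Among the four members, in every pair that differs in both, the lower barrier in electronic energy above the separated molecules at ωB97M-V/def2-TZVP//B3LYP-D3(BJ)/def2-SVP in the gas phase goes with the shorter C6-C5 distance at the transition state; in two further pairs the barrier differs though that distance does not. Now to bond orders: by bond order is meant the Wiberg bond order in the IAO basis, at B3LYP-D3(BJ)/def2-SVP.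

Start with the methyl group on C3 and ask how far each new bond has come. C6-C5 has made 50% of its change in bond order at the transition state of the methyl member, and C3-C2 has made 19% of its change in bond order. With bromine on C3, C6-C5 has made 48% of its change in bond order at the transition state of the bromo member, and C3-C2 has made 21% of its change in bond order. With fluorine there, C6-C5 has made 45% of its change in bond order at the transition state of the fluoro member, and C3-C2 has made 26% of its change in bond order. With the trifluoromethyl group there, C6-C5 has made 43% of its change in bond order at the transition state of the trifluoromethyl member, and C3-C2 has made 28% of its change in bond order. Where on the path do these saddle points lie? The transition state is early in all four members.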